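Three bonds have to change in `C[C:8](C)(C#N)[C:3](=[O:7])[N-:1][Cl:9]>>C[C:8](C)(C#N)[N:1]=[C:3]=[O:7].[Cl-:9]`: C8-N1 forms, while C8-C3 and N1-Cl9 break. The step drawn here, read from left to right, is a Hofmann rearrangement of an N-haloamide anion to an isocyanate and a halide ion.

The reactant `C[C:8](C)(C#N)[C:3](=[O:7])[N-:1][Cl:9]` is an anion: N1 bears the formal negative charge and carries Cl9, and it is joined to the carbonyl carbon C3, which is double-bonded to O7. C3 in turn is joined to C8, a quaternary carbon holding two methyl groups and the cyano group. In the isocyanate `C[C:8](C)(C#N)[N:1]=[C:3]=[O:7]` these groups stay on C8, which is now attached to N1. C3 keeps N1 and O7 as its only neighbours, and C3-N1 rises to a double bond. Cl9 leaves as the chloride ion `[Cl-]`, and the negative charge goes with it. What the drawing leaves open is how the three changes are arranged along the path and how high the path climbs.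

For the energies that enter from here on, unless something else is named, barriers are counted from the minimum at the reactant end of the path and given in electronic energy, in a conductor-like polarizable continuum model of water, at B3LYP-D3(BJ)/ma-def2-SVP (with p functions on hydrogen); the geometries were optimised in that medium too. For the bonds, by bond order is meant the Wiberg bond order in the IAO basis. The atoms to watch are C8, C3, N1 and Cl9, which carry the three bonds that form or break. Once 3% of the stretch of the path in which the bonds change lies behind, the electronic energy at B3LYP-D3(BJ)/ma-def2-SVP (with p functions on hydrogen) in a conductor-like polarizable continuum model of water has come to 6.5 kcal/mol above the minimum at the reactant end of the path; C8-N1 measures 2.37 Å (bond order 0.03), C8-C3 measures 1.62 Å (0.81), N1-Cl9 measures 2.01 Å (0.83).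

Where does the transition state lie on this stretch? 35% of the stretch of the path in which the bonds change lies before the transition state. How far have the three bonds come at that transition state? At the transition state the three forming and breaking bonds stand, on average, at 45% of their change in bond order; under 40% counts as early and over 60% as late, so it is central; the per cent of the stretch measures something else, the place on the way. How high does that transition state stand? The climb to it is an 18.0 kcal/mol barrier above the minimum at the reactant end of the path, in electronic energy at B3LYP-D3(BJ)/ma-def2-SVP (with p functions on hydrogen) in a conductor-like polarizable continuum model of water. Beside that figure stands a 27.2 kcal/mol barrier above the minimum at the reactant end of the path, in electronic energy at ωB97M-V/def2-TZVP//B3LYP-D3(BJ)/ma-def2-SVP (with p functions on hydrogen) in a conductor-like polarizable continuum model of water.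

Do the bonds change together or one after the other? Along the path C8-C3 changes before C8-N1, and along the path N1-Cl9 changes before C8-N1. The path has a single stage.

The same three bonds, C8-N1, C8-C3 and N1-Cl9, are then read again on the other side of the saddle point. Once 74% of the stretch of the path in which the bonds change lies behind, the electronic energy at B3LYP-D3(BJ)/ma-def2-SVP (with p functions on hydrogen) in a conductor-like polarizable continuum model of water has come to 4.7 kcal/mol below the minimum at the reactant end of the path; C8-N1 measures 1.81 Å (bond order 0.63), C8-C3 measures 2.16 Å (0.10), N1-Cl9 measures 2.84 Å (0.02). The path goes on beyond the point at 74% of that stretch: the energy there is still 35.5 kcal/mol above the minimum at the product end of the path. The calculation gives a -40.2 kcal/mol reaction energy between the minima at the two ends of the path, in electronic energy at B3LYP-D3(BJ)/ma-def2-SVP (with p functions on hydrogen) in a conductor-like polarizable continuum model of water.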